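The ring of atoms in which the bonds change belongs to the step drawn as `COC[C:3](COC)=[S+:8][O-:1].C[C:7]#[C:2]Br>>COC[C:3]1(COC)[S:8][O:1][C:2](Br)=[C:7]1C`: at the saddle point the reacting atoms C3, S8, O1, C2 and C7 form a ring of five. A discussion of this case can start by reading each partner on its own. In `COC[C:3](COC)=[S+:8][O-:1]`, C3 carries two methoxymethyl groups and a double bond to S8. S8 bears a formal positive charge and is bonded to O1, which bears a formal negative charge. The three atoms make a chain with C3 and O1 at its ends. In `C[C:7]#[C:2]Br`, a triple bond joins C7, which carries a methyl group, to C2, which carries the bromine.

Now the product, `COC[C:3]1(COC)[S:8][O:1][C:2](Br)=[C:7]1C`. There C3 is bonded to C7 and O1 is bonded to C2, so C3-C7 and O1-C2 are the two new bonds, and they join the ends of the chain to the ends of the alkyne. C3-S8 drops to a single bond, and C3 now has four bonded neighbours: two methylene carbons, S8 and C7. C7-C2, a triple bond on the left of the arrow, stands as a double bond on the right. S8-O1 is drawn as a single bond on both sides, and the formal charges of S8 and O1 are gone from the drawn product. The carbon-bromine bond, the methyl group and both methoxymethyl groups stand unchanged in the drawing. The drawn product is a five-membered ring in the sequence C3, S8, O1, C2, C7, with the bromine on the ring carbon bonded to O1.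

What does it cost to reach the saddle point between these two drawings? Energies are electronic, at B3LYP-D3(BJ)/def2-SVP; the barrier is counted from the complex of the two partners; each number in a solvent rests on single points at the gas-phase geometries and is set against the gas phase; 0.5 kcal/mol or less counts as about the same. The calculation finds a barrier of 20.3 kcal/mol in the gas phase. The conductor-like model raises the barrier by 1.4 kcal/mol in acetonitrile and raises it by 0.8 kcal/mol in toluene. SMD raises the barrier by 1.0 kcal/mol in acetonitrile and raises it by 0.7 kcal/mol in toluene. Which of the two continuum models is used, the conductor-like one or SMD, moves the barrier by no more than 0.5 kcal/mol for either solvent. Charges are IAO charges. The labelled atoms are C3, S8 and O1 of the sulfur-bearing partner and C7 and C2 of the alkyne; at them C3-C7 and O1-C2 form, C3-S8 drops to a single bond and C7-C2 goes from a triple to a double bond. The labelled atoms bear 0.41 e less charge, whatever its sign, at the transition state than at the reactant end of the path. Take 100 steps computed alike whose labelled atoms bear over 0.10 e less charge, signs aside, at the transition state: acetonitrile in the conductor-like model lowers the barrier in 31 of them, leaves it about the same in 35 and raises it in 34; this step is among the 34 with the higher barrier; in SMD acetonitrile raises this step's barrier. A basis as small as def2-SVP describes oxidised sulfur poorly. With the geometries unchanged, a better level, ωB97M-V/def2-TZVP, gives this step a gas-phase barrier of 28.0 kcal/mol.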